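A: Take this step: `C/[N:8]=[CH:6]/[CH:4]=[C:9](/c1c(F)c(F)c(F)c(F)c1F)[O:5][C:3](C)=O>>C[N:8](/[CH:6]=[CH:4]\[C:9](c1c(F)c(F)c(F)c(F)c1F)=[O:5])[C:3](C)=O`. The forecaster thought of the lone pair on N8 attacking the acetyl carbon C3 while the ester bond to O5 stretched.

B: What is drawn, in plain terms?

A: As drawn, from left to right, this step is a 1,5-shift of an acyl group from oxygen to nitrogen.

B: Walk me through the atoms.

A: In the reactant C3 carries a methyl group and a carbonyl oxygen and is bonded to O5. O5 is bonded to C9, which also bears the pentafluorophenyl ring. C9 is joined through C4 and C6 to N8, and N8 carries a methyl group. N8-C3 forms and O5-C3 breaks. Along the chain, N8-C6 drops to a single bond, C6-C4 rises to a double bond, C4-C9 drops to a single bond, and C9-O5 rises to a double bond. The product is drawn with an amide at N8 and a ketone at C9.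

B: What would the substituents do?

A: The forecaster reasoned that the pentafluorophenyl ring would ease the departure of O5 by accommodating its negative charge. It thought the methyl group on N8 would keep that nitrogen nucleophilic. The forecaster judged that the conjugated chain linking both ends would let them meet readily.

B: And the bonds at the transition state?

A: The forecaster pictured N8-C3 still fairly long and O5-C3 moderately stretched.

B: Where on the path would that transition state stand?

A: The forecaster reasoned that a downhill step should rule out a late saddle point. It argued that partly breaking a strong ester bond should rule out a very early one. The forecaster concluded that the transition state should be central, and it guessed a barrier from the same argument.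

B: Now the calculation. How high is the climb?

A: What follows is electronic energy at ωB97M-V/def2-TZVP on geometries from B3LYP-D3(BJ)/def2-SVP in the gas phase wherever nothing else is named, with each barrier counted from the reactant at its lowest located minimum. The calculation gives a barrier in electronic energy above the reactant at its lowest located minimum at ωB97M-V/def2-TZVP//B3LYP-D3(BJ)/def2-SVP in the gas phase that comes to 13.2 kcal/mol. The blind forecast of 24.0 kcal/mol for the barrier in electronic energy above the reactant at its lowest located minimum at ωB97M-V/def2-TZVP//B3LYP-D3(BJ)/def2-SVP in the gas phase came out 10.8 kcal/mol too high.

B: Next, the new bond to nitrogen.

A: The computed path has an N8-C3 distance of 1.42 Å at the product end of the path and an N8-C3 distance of 1.86 Å at the transition state. The forecast of 1.95 Å for N8-C3 came out 0.09 Å too long, which counts as a hit.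

B: And the bond to oxygen?

A: The optimised structures have an O5-C3 distance of 1.38 Å at the reactant end of the path and an O5-C3 distance of 1.56 Å at the transition state. The forecast of 1.80 Å for O5-C3 came out 0.24 Å too long.

B: That leaves the look of the saddle point.

A: Bond orders are Wiberg bond orders in the IAO basis and charges are IAO charges, at B3LYP-D3(BJ)/def2-SVP. The two reacting bonds show an N8-C3 bond order of 0.44 at the transition state and an O5-C3 bond order of 0.66. Along the chain stand an N8-C6 bond order of 1.66 and a C6-C4 bond order of 1.23. Further round come a C4-C9 bond order of 1.51 and a C9-O5 bond order of 1.22.

B: What of the charges on the atoms that meet?

A: The acetyl carbon shows a charge of 0.54 e on C3 at the reactant end of the path and a charge of 0.51 e on C3 at the transition state. Its partner shows a charge of -0.26 e on N8 at the reactant end of the path and a charge of -0.18 e on N8 at the transition state.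

B: How far along is each reacting bond?

A: N8-C3 stands at 41% of its change in bond order, and O5-C3 stands at 33% of its change in bond order. The two forming and breaking bonds have made 37% of their change in bond order on average, with a synchronicity of 0.88 at the transition state. The blind forecast that the transition state would be central does not hold: the saddle point is early.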